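`c1ccc([C:3]2=[C:10](C3CCC3)[C:2](=[O:9])[C:7](=[O:6])[O:5]2)cc1>>[O+:6]#[C-:7].c1ccc([C:3](=[O:5])[C:10](C2CCC2)=[C:2]=[O:9])cc1`

`c1ccc([C:3]2=[C:10](C3OCCO3)[C:2](=[O:9])[C:7](=[O:6])[O:5]2)cc1>>[O+:6]#[C-:7].c1ccc([C:3](=[O:5])[C:10](C2OCCO2)=[C:2]=[O:9])cc1`

Read from left to right, both reactions drawn here are of one class: each is a loss of carbon monoxide from a furan-2,3-dione to an alpha-oxoketene.

The single change between the two structures is the group on C10: the cyclobutyl member carries a four-membered carbon ring there, and the 1,3-dioxolan-2-yl member carries a five-membered ring of three carbons and two oxygens, bound through the carbon between the two oxygens. Each reactant is built on a five-membered ring of O5, C3, C10, C2 and C7. C3 carries a phenyl ring and is double-bonded to C10. C2 is a ketone carbon bearing O9. C7 is the carbonyl carbon of a cyclic ester, with O6 on it and O5 as the ring oxygen.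

In both reactions the same two bonds break, O5-C7 and C7-C2, and no new bond forms between atoms that were apart. C7 and O6 come away as carbon monoxide, with C7-O6 as its triple bond. The ring is then open. O5-C3 rises to a double bond, which makes C3 a ketone carbon bearing the phenyl ring. C10-C3 drops to a single bond. C2-C10 rises to a double bond, and C2, with O9 on it, is the central carbon of the ketene. C10 lies in neither broken bond; it is next to C2, an atom that loses its bond to C7. The changed group stays on C10 in the ketene product.

The energies in both media rest on the geometries optimised in the gas phase; all barriers here are electronic energies from one level, B3LYP-D3(BJ)/def2-SVP; either member's barrier starts from the reactant at its lowest located minimum; at 1.0 kcal/mol or less a gap counts as too close to call.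

For the cyclobutyl member the barrier in the gas phase is 34.2 kcal/mol, for the 1,3-dioxolan-2-yl member it is 32.4 kcal/mol: the 1,3-dioxolan-2-yl member has the lower one, by 1.8 kcal/mol.

The barriers in a conductor-like polarizable continuum model of acetonitrile are 37.1 kcal/mol for the cyclobutyl member and 35.1 kcal/mol for the 1,3-dioxolan-2-yl member; the gap is 2.0 kcal/mol, and the lower barrier is the 1,3-dioxolan-2-yl member's.

The cyclobutyl member's barrier moves by +2.9 kcal/mol from the gas phase to the conductor-like model of acetonitrile, the 1,3-dioxolan-2-yl member's by +2.7 kcal/mol: the gap (the 1,3-dioxolan-2-yl member's barrier less the cyclobutyl member's) goes from -1.8 kcal/mol to -2.0 kcal/mol and so moves by 0.2 kcal/mol.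

With 345 pairs of 238 reactions of this class counted, a barrier's move has a median size of 3.0 kcal/mol, a gap's move one of 0.4 kcal/mol, and eight of ten gaps move by no more than 0.9 kcal/mol; among the 196 pairs with a called gap in the gas phase the order is the same in the conductor-like model of acetonitrile for 183, the other way round for none and too close to call for 13; this pair is one of those counted.

Turning to a further pair of the class, the gap in the conductor-like model of acetonitrile is estimated as the gap in the gas phase, plus or minus 0.9 kcal/mol in eight cases of ten; a single barrier is another matter: its median move, 3.0 kcal/mol, is at least twice the gap's, 0.4 kcal/mol; what is counted is how the change of medium carries through a pair, not the error of the continuum model.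

The gap of this pair moves by 0.2 kcal/mol, which lies within the 0.9 kcal/mol of eight in ten; the pair's order holds: the 1,3-dioxolan-2-yl member has the lower barrier in the gas phase and in the conductor-like model of acetonitrile.

How often such an estimate holds was counted on some computed cases of the class; for further cases it may hold less often.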